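Five bonds are at stake in the step `COC(=O)[C:10](OC(C)=O)=[CH2:2].FC(F)(F)[C:1](=[O:3])[O:7][OH:9]>>COC(=O)[C@:10]1(OC(C)=O)[CH2:2][O:9]1.FC(F)(F)[C:1]([OH:3])=[O:7]`: C2-O9, C10-O9 and H9-O3 form, while O9-H9 and O9-O7 break. The step drawn here, read from left to right, is an epoxidation of an alkene by a peracid (the Prilezhaev reaction). In `[O:3]=[C:1]([O:7][OH:9])C(F)(F)F`, O9 is bonded to O7 and H9, and C1 carries the trifluoromethyl group. In `COC(=O)[C@:10]1(OC(C)=O)[CH2:2][O:9]1`, O9 bridges C2 and C10 in a three-membered ring, and C10 carries the methyl ester group and an acetoxy group. H9 ends on O3 in `[O:7]=[C:1]([OH:3])C(F)(F)F`. On the way, C2-C10 drops to a single bond, C1-O3 drops to a single bond, and O7-C1 rises to a double bond.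

The saddle point and the minima on both sides of it were optimised at B3LYP-D3(BJ)/def2-SVP in the gas phase, and every other level named here is a single point on those structures. The transition state is s-cis: the non-reacting carbonyl group on C10 has its oxygen on the same side of its bond to C10 as the double bond C2-C10. How high is the barrier on these structures, what is the reaction energy, and how far do the numbers differ from one level to the next?

The setting, unless another is named: electronic energy, B3LYP-D3(BJ)/def2-SVP, the gas phase, with a barrier measured from the separated molecules. The optimised structures carry an 8.8 kcal/mol barrier in electronic energy above the separated molecules at B3LYP-D3(BJ)/def2-SVP in the gas phase. Across the whole step, the calculation finds a -50.7 kcal/mol reaction energy in electronic energy between the separate, relaxed molecules of the two sides at B3LYP-D3(BJ)/def2-SVP in the gas phase.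

What does a second functional give with the basis set of the optimisation kept? That single point yields a 12.8 kcal/mol barrier in electronic energy above the separated molecules at PBE0-D3(BJ)/def2-SVP//B3LYP-D3(BJ)/def2-SVP in the gas phase. For the two sides of the step it yields a -56.4 kcal/mol reaction energy in electronic energy between the separate, relaxed molecules of the two sides at PBE0-D3(BJ)/def2-SVP//B3LYP-D3(BJ)/def2-SVP in the gas phase. In electronic energy in the gas phase, the change from B3LYP-D3(BJ)/def2-SVP to PBE0-D3(BJ)/def2-SVP//B3LYP-D3(BJ)/def2-SVP raises the barrier, counted from the separated molecules, by 4.0 kcal/mol.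

A third functional on that same basis set is next. Its single point yields a 19.1 kcal/mol barrier in electronic energy above the separated molecules at ωB97X-D/def2-SVP//B3LYP-D3(BJ)/def2-SVP in the gas phase. The two sides of the step are separated by a -57.2 kcal/mol reaction energy in electronic energy between the separate, relaxed molecules of the two sides at ωB97X-D/def2-SVP//B3LYP-D3(BJ)/def2-SVP in the gas phase. In electronic energy in the gas phase, the change from B3LYP-D3(BJ)/def2-SVP to ωB97X-D/def2-SVP//B3LYP-D3(BJ)/def2-SVP raises the barrier, counted from the separated molecules, by 10.3 kcal/mol.

The basis set is the next thing to vary, with the third functional kept. The calculation now arrives at an 18.1 kcal/mol barrier in electronic energy above the separated molecules at ωB97X-D/6-311+G(d,p)//B3LYP-D3(BJ)/def2-SVP in the gas phase. Between the two sides stands a -55.5 kcal/mol reaction energy in electronic energy between the separate, relaxed molecules of the two sides at ωB97X-D/6-311+G(d,p)//B3LYP-D3(BJ)/def2-SVP in the gas phase. In electronic energy in the gas phase, the change from B3LYP-D3(BJ)/def2-SVP to ωB97X-D/6-311+G(d,p)//B3LYP-D3(BJ)/def2-SVP raises the barrier, counted from the separated molecules, by 9.3 kcal/mol.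

Which numbers come from the remaining level, whose name shares its functional with the optimisation and carries a different basis set? Its single point yields a 12.6 kcal/mol barrier in electronic energy above the separated molecules at B3LYP/6-31G(d)//B3LYP-D3(BJ)/def2-SVP in the gas phase. For the whole step it yields a -48.5 kcal/mol reaction energy in electronic energy between the separate, relaxed molecules of the two sides at B3LYP/6-31G(d)//B3LYP-D3(BJ)/def2-SVP in the gas phase. In electronic energy in the gas phase, the change from B3LYP-D3(BJ)/def2-SVP to B3LYP/6-31G(d)//B3LYP-D3(BJ)/def2-SVP raises the barrier, counted from the separated molecules, by 3.8 kcal/mol.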